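The bonds to be made in `C/[N:6]=[N+:3](\C)[N-:1]C(=O)C(F)(F)F.CO/[CH:4]=[CH:5]/C>>CO[C@@H:4]1[N:6](C)[N:3](C)[N:1](C(=O)C(F)(F)F)[C@H:5]1C` are N6-C4 and N1-C5, and none is broken outright. As drawn, from left to right, this step is a 1,3-dipolar cycloaddition of an azimine to an alkene.

What does the nitrogen partner bring? In `C/[N:6]=[N+:3](\C)[N-:1]C(=O)C(F)(F)F` the atoms N6, N3 and N1 stand in an open chain. N6 is double-bonded to N3 and carries a methyl group. N3 carries a second methyl group and the formal positive charge. N1 carries the formal negative charge and the trifluoroacetyl group, joined through its carbonyl carbon.

What does the alkene bring? In `CO/[CH:4]=[CH:5]/C` a double bond joins C4 and C5. C4 carries the methoxy group through its oxygen, C5 carries a methyl group, and each of these two carbons holds one hydrogen.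

Which end meets which? N6 bonds to the methoxy-bearing C4, and N1 bonds to the methyl-bearing C5.

What becomes of the double bonds and the charges? N6-N3 drops to a single bond, and C4-C5 drops to a single bond. The formal charges on N3 and N1 are absent from the product.

What stands at the end of the step? The product `CO[C@@H:4]1[N:6](C)[N:3](C)[N:1](C(=O)C(F)(F)F)[C@H:5]1C` is a neutral five-membered ring that runs C4, N6, N3, N1, C5 and back to C4. C4 and C5 are both drawn as stereocentres, each with a defined configuration.

And the saddle point between them? The transition state of this step is endo, and there the reacting atoms form a ring of five atoms. Endo and exo go by the alkene's methyl group here, and not by its ether group.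

All barriers rest on electronic energies from B3LYP-D3(BJ)/def2-SVP; nothing was optimised in a solvent model: the gas-phase geometries are kept, and the energy in such a model is computed on them as they are; as its zero a barrier has the separated molecules. This step's barrier is 4.7 kcal/mol in the gas phase and 8.0 kcal/mol in a conductor-like polarizable continuum model of toluene; the shift with the change of medium is +3.3 kcal/mol. Taking the 203 counted steps of the class together, the barrier shifts by a median of +2.3 kcal/mol, in eight of ten steps by +1.0 kcal/mol to +3.5 kcal/mol; this step is one of the counted; it lies within that span. For a further step that belongs to this class, add 2.3 kcal/mol to its barrier in the gas phase to estimate the one in the conductor-like model of toluene; the margin on that is 1.3 kcal/mol (so far does the span reach from its median); the margin speaks of the shift alone and leaves open whether the continuum model is right; with 1.3 kcal/mol of margin on 2.3 kcal/mol, eight cases of ten share the sign of the shift, while its size runs from +1.0 kcal/mol to +3.5 kcal/mol. This step's barrier by the rule is 4.7 kcal/mol plus 2.3 kcal/mol, which is 7.0 kcal/mol; in the conductor-like model of toluene the calculation finds 8.0 kcal/mol, a distance of 1.0 kcal/mol, inside the margin; the barrier in the gas phase, left as it is, lies 3.3 kcal/mol from the value computed in the conductor-like model of toluene. B3LYP-D3(BJ)/def2-SVP puts this step's gas-phase barrier too low: on the same geometries ωB97M-V/def2-TZVP gives 13.4 kcal/mol.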